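`CC(=O)OC[C:9](=[CH2:1])[CH2:5][B-:2](F)(F)[N+:8](C)=[CH2:4]>>CC(=O)OC[C:9]([CH2:1][CH2:4][N:8](C)[B:2](F)F)=[CH2:5]`

`C[N+:8]([B-:2](F)(F)[CH2:5][C:9](c1cccc(C#N)c1)=[CH2:1])=[CH2:4]>>C[N:8]([B:2](F)F)[CH2:4][CH2:1][C:9](c1cccc(C#N)c1)=[CH2:5]`

The two reactions shown share their class: either one, taken from left to right as drawn, is a transfer of the allyl group from boron to the imine carbon within the adduct of an allylborane with an imine, over a ring of six, giving an aminoborane.

The single change between the two structures is the group on C9. In the acetoxymethyl member that group is a methylene carbon bearing the acetate oxygen; in the 3-cyanophenyl member it is a benzene ring bound to C9 through one ring carbon, with the cyano group meta to that carbon. The left-hand side of each reaction is one molecule with two formal charges. B2, negative, bears two fluorines and is bonded to C5 and N8. N8, positive, bears a methyl group and is double-bonded to the methylene carbon C4. C5 is a methylene carbon bonded to C9, and C9 is double-bonded to the terminal carbon C1. The right-hand side is one neutral molecule, and its bonds differ in the same way for both members. The C1-C4 bond is new, joining two carbons that were apart on the left-hand side. The C5-B2 bond is gone. C9-C5 rises to a double bond, which makes C5 the terminal carbon. C1-C9 drops to a single bond, and N8-C4 drops to a single bond. On each side the group sits on C9, an atom of the two changing bonds C1-C9 and C9-C5, and next to C1 and C5, the carbons of the new bond and the lost bond. The ester oxygen of the acetoxymethyl member and the cyano group of the 3-cyanophenyl member stand further off.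

A reaction energy is, for both members, the difference between the reactant and the product, each at its lowest located minimum, left-hand side subtracted from right-hand side; a difference of 1.0 kcal/mol or less is too close to call; above that, the lower reaction energy is the more negative or less positive one; neither kind of energy has structures of its own: structures and harmonic frequencies are those of B3LYP-D3(BJ)/def2-SVP; the reaction energies compared come from the single level B3LYP-D3(BJ)/def2-SVP, for the gas phase; zero-point correction means adding, for each molecule, the energy that its harmonic vibrations keep at absolute zero.

The acetoxymethyl member has a reaction energy of -19.6 kcal/mol in electronic energy, the 3-cyanophenyl member one of -24.0 kcal/mol: a difference of 4.4 kcal/mol, and the 3-cyanophenyl member lies lower.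

For the reaction energy in the zero-point-corrected energy the calculation returns -17.7 kcal/mol for the acetoxymethyl member and -22.2 kcal/mol for the 3-cyanophenyl member: a difference of 4.5 kcal/mol, and the 3-cyanophenyl member lies lower.

On paper, the 3-cyanophenyl member's reaction forwards and the acetoxymethyl member's backwards add up to an exchange, whose energy is the 3-cyanophenyl member's reaction energy less the acetoxymethyl member's.

The step from electronic energy to the zero-point-corrected energy changes the reaction energy of the acetoxymethyl member by +1.9 kcal/mol and that of the 3-cyanophenyl member by +1.8 kcal/mol; the difference reads -4.4 kcal/mol in electronic energy and -4.5 kcal/mol in the zero-point-corrected energy and so changes by 0.1 kcal/mol.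

From 134 reactions of this class 182 pairs were formed and counted: one reaction energy shifts by 1.8 kcal/mol and a pair's difference by 0.1 kcal/mol (median sizes); in eight pairs out of ten the difference changes by 0.2 kcal/mol at most; ranking is possible in electronic energy for 102 pairs: in the zero-point-corrected energy the ranking comes out the same in 97, opposite in none, too close to call in 5; the pairs counted for the class include this pair.

For a pair of the class that was not counted, take the difference in the zero-point-corrected energy to be its value in electronic energy: within 0.2 kcal/mol of that value eight times out of ten; of the 102 ranked pairs the ranking survives in 97; a difference changes by 0.1 kcal/mol in the median, a reaction energy on its own shifts by 1.8 kcal/mol: at least twice as much; agreement between the two settings is counted; the accuracy of the harmonic treatment is a separate matter.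

Held against that rule, this pair's difference changes by 0.1 kcal/mol, within the rule's 0.2 kcal/mol; the ranking is the same both times: the 3-cyanophenyl member lies lower in electronic energy and in the zero-point-corrected energy.

How often such an estimate holds was counted on some computed cases of the class; for further cases it may hold less often.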